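`C[BH-:4](C)[O+:3]=[C:9](C1CC1)C1CC1`

In this step H4-C9 has to be made and B4-H4 has to be broken, and the change is drawn as `C[BH-:4](C)[O+:3]=[C:9](C1CC1)C1CC1>>C[B:4](C)[O:3][CH:9](C1CC1)C1CC1`. The step drawn here, read from left to right, is a hydride shift from boron to carbon in the Lewis adduct of a borane and a carbonyl compound.

Start on the left of the arrow. B4 carries two methyl groups, H4 and O3, and it bears the formal negative charge. O3 bears the formal positive charge and is double-bonded to C9, and C9 carries two ring substituents. Each of those substituents is a cyclopropyl group, a three-membered ring of carbons. On the right the formal charges are gone: B4 is neutral, with its two methyl groups and O3, and O3 is neutral between B4 and C9. C9 now holds the former H4 beside its two rings. C9-O3 drops to a single bond.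

Counting neighbours makes the change plain. B4 has four neighbours on the left and three on the right, while C9 has three on the left and four on the right. H4 thus has to cross from one neighbour of O3 to the other, and the methyl groups and the rings stay attached as they are. Anyone holding only these drawings still lacks the height of the barrier and the place of the transition state on the path, and those are what a synthetic chemist wants from the calculation.

The level is B3LYP-D3(BJ)/def2-SVP in the gas phase and the energies are given in electronic energy, unless something else is named; a barrier is counted from the minimum at the reactant end of the path. By bond order is meant the Wiberg bond order in the IAO basis.

Take H4 and its distances to C9 and to B4. At 1% of the stretch of the path in which the bonds change the electronic energy at B3LYP-D3(BJ)/def2-SVP in the gas phase is 14.5 kcal/mol above the minimum at the reactant end of the path, with H4-C9 at 2.11 Å (bond order 0.04), B4-H4 at 1.24 Å (0.87).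

Where does the transition state lie? The transition state comes at 21% of the stretch of the path in which the bonds change. Judged by how far the bond changes have come, the transition state is early.

How high is the climb to it? The calculation puts the step at a barrier of 15.6 kcal/mol in electronic energy above the minimum at the reactant end of the path at B3LYP-D3(BJ)/def2-SVP in the gas phase. Right beside it stands a barrier of 14.5 kcal/mol in electronic energy above the minimum at the reactant end of the path at ωB97M-V/def2-TZVP//B3LYP-D3(BJ)/def2-SVP in the gas phase. Along the path the bonds change in one stage.

What do H4-C9 and B4-H4 look like on the other side of the transition state? At 53% of the stretch of the path in which the bonds change the electronic energy at B3LYP-D3(BJ)/def2-SVP in the gas phase is 4.9 kcal/mol above the minimum at the reactant end of the path, with H4-C9 at 1.25 Å (bond order 0.60), B4-H4 at 1.49 Å (0.28). At 53% of that stretch the path is not yet at its end: the energy there lies 37.5 kcal/mol above the minimum at the product end of the path. For the step as drawn the calculation gives a reaction energy of -32.6 kcal/mol in electronic energy between the minima at the two ends of the path at B3LYP-D3(BJ)/def2-SVP in the gas phase.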